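Look at `O=c1o[cH:8][cH:7][cH:4][cH:9]1.CC(=O)N[C:2](C)=[CH2:3]>>CC(=O)N[C@:2]1(C)[C@@H:8]2OC(=O)[C@@H:9]([CH:4]=[CH:7]2)[CH2:3]1`: two bonds have to be made, C9-C3 and C8-C2. In the pyrone ring, C8 carries the ring oxygen and C9 is bonded to the carbonyl carbon. On the alkene, C2 carries the nitrogen and a methyl group, and C3 is the methylene end. As drawn, C3-C2 drops to a single bond, C7-C8 drops to a single bond, C9-C4 drops to a single bond, and C4-C7 rises to a double bond.

As drawn, from left to right, this step is a Diels-Alder reaction of a 2-pyrone with an alkene.

As somebody who makes molecules, I want the height of the barrier for this step. The saddle point and the minima on both sides were optimised at B3LYP-D3(BJ)/def2-SVP, and every other level here is a single point on those geometries. How high is the barrier at the level of the geometry? What do the other levels give for this saddle point? What do they give for the reaction energy?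

Unless something else is named, an energy here is an electronic energy at B3LYP-D3(BJ)/def2-SVP in the gas phase, and a barrier is counted from the separated molecules. For the making of C9-C3 and C8-C2, the calculation arrives at a barrier of 16.1 kcal/mol at B3LYP-D3(BJ)/def2-SVP in the gas phase, in electronic energy, above the separated molecules. The first single point brings a barrier of 20.8 kcal/mol at B3LYP-D3(BJ)/def2-TZVP//B3LYP-D3(BJ)/def2-SVP in the gas phase, in electronic energy, above the separated molecules. The next three single points share one functional and differ in basis set. The first of them gives a barrier of 16.6 kcal/mol at M06-2X/6-31G(d)//B3LYP-D3(BJ)/def2-SVP in the gas phase, in electronic energy, above the separated molecules. The second gives a barrier of 17.8 kcal/mol at M06-2X/6-311+G(d,p)//B3LYP-D3(BJ)/def2-SVP in the gas phase, in electronic energy, above the separated molecules. The third gives a barrier of 20.7 kcal/mol at M06-2X/def2-TZVP//B3LYP-D3(BJ)/def2-SVP in the gas phase, in electronic energy, above the separated molecules. The remaining single point comes to a barrier of 19.0 kcal/mol at ωB97X-D/def2-SVP//B3LYP-D3(BJ)/def2-SVP in the gas phase, in electronic energy, above the separated molecules.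

Now the product end of the step. The level of the geometry gives a -23.2 kcal/mol reaction energy at B3LYP-D3(BJ)/def2-SVP in the gas phase, in electronic energy, between the separate, relaxed molecules of the two sides. The first single point brings a -17.1 kcal/mol reaction energy at B3LYP-D3(BJ)/def2-TZVP//B3LYP-D3(BJ)/def2-SVP in the gas phase, in electronic energy, between the separate, relaxed molecules of the two sides. In the group of three, the calculation arrives at a -31.5 kcal/mol reaction energy at M06-2X/6-31G(d)//B3LYP-D3(BJ)/def2-SVP in the gas phase, in electronic energy, between the separate, relaxed molecules of the two sides. Next comes a -29.1 kcal/mol reaction energy at M06-2X/6-311+G(d,p)//B3LYP-D3(BJ)/def2-SVP in the gas phase, in electronic energy, between the separate, relaxed molecules of the two sides. Then there is a -25.4 kcal/mol reaction energy at M06-2X/def2-TZVP//B3LYP-D3(BJ)/def2-SVP in the gas phase, in electronic energy, between the separate, relaxed molecules of the two sides. The remaining single point gives a -31.5 kcal/mol reaction energy at ωB97X-D/def2-SVP//B3LYP-D3(BJ)/def2-SVP in the gas phase, in electronic energy, between the separate, relaxed molecules of the two sides.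

How far does each level stand from the level of the geometry on the barrier? Taking the levels in the same order, in electronic energy in the gas phase, the change from B3LYP-D3(BJ)/def2-SVP to B3LYP-D3(BJ)/def2-TZVP//B3LYP-D3(BJ)/def2-SVP raises the barrier, counted from the separated molecules, by 4.7 kcal/mol. For the first of the group of three, in electronic energy in the gas phase, the change from B3LYP-D3(BJ)/def2-SVP to M06-2X/6-31G(d)//B3LYP-D3(BJ)/def2-SVP moves the barrier, counted from the separated molecules, by 0.5 kcal/mol, which counts as about the same. For the second, in electronic energy in the gas phase, the change from B3LYP-D3(BJ)/def2-SVP to M06-2X/6-311+G(d,p)//B3LYP-D3(BJ)/def2-SVP raises the barrier, counted from the separated molecules, by 1.7 kcal/mol. For the third, in electronic energy in the gas phase, the change from B3LYP-D3(BJ)/def2-SVP to M06-2X/def2-TZVP//B3LYP-D3(BJ)/def2-SVP raises the barrier, counted from the separated molecules, by 4.6 kcal/mol. For the remaining single point, in electronic energy in the gas phase, the change from B3LYP-D3(BJ)/def2-SVP to ωB97X-D/def2-SVP//B3LYP-D3(BJ)/def2-SVP raises the barrier, counted from the separated molecules, by 2.9 kcal/mol.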